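`CC(=O)c1ccc([C:9]([O:2][CH2:8][CH:4]=[CH2:7])=[CH2:1])cc1`

C1-C7 has to be made and O2-C8 has to be broken, and the drawing shows where: `CC(=O)c1ccc([C:9]([O:2][CH2:8][CH:4]=[CH2:7])=[CH2:1])cc1>>CC(=O)c1ccc([C:9](=[O:2])[CH2:1][CH2:7][CH:4]=[CH2:8])cc1`. The step drawn here, read from left to right, is a Claisen-type [3,3]-sigmatropic rearrangement of an allyl vinyl or allyl aryl ether, sulfide or amine.

Read along the chain on the left side. C9 carries the benzene ring, holds the methylene carbon C1 by a double bond and holds O2 by a single bond. O2 is tied to the methylene carbon C8, C8 is tied to C4, and C4 holds the end carbon C7 by a double bond. On the right side C9 is a ketone carbon: C9-O2 rises to a double bond and C1-C9 drops to a single bond. At the other end of the chain, C8-C4 rises to a double bond and C4-C7 drops to a single bond. The acetyl group on the benzene ring stands unchanged on both sides.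

The saddle point and the minima on both sides were optimised at B3LYP-D3(BJ)/def2-SVP in gas phase. At the saddle point the reacting atoms C1, C9, O2, C8, C4 and C7 form a ring of six atoms, in a chair shape. For anyone planning around this step, the practical questions are plain. How high is the barrier? And how far apart do the numbers stand when those same structures are taken to other levels as single points?

For what comes next, here the level is B3LYP-D3(BJ)/def2-SVP in the gas phase, energies are told in electronic energy and a barrier is measured from the reactant at its lowest located minimum, save where something else is named. The calculation puts the step at a barrier of 24.7 kcal/mol at B3LYP-D3(BJ)/def2-SVP in the gas phase, in electronic energy, above the reactant at its lowest located minimum. A single point on the optimised structures brings a barrier of 22.3 kcal/mol at B3LYP-D3(BJ)/6-31G(d)//B3LYP-D3(BJ)/def2-SVP in the gas phase, in electronic energy, above the reactant at its lowest located minimum. A second single point on them brings a barrier of 29.2 kcal/mol at M06-2X/6-311+G(d,p)//B3LYP-D3(BJ)/def2-SVP in the gas phase, in electronic energy, above the reactant at its lowest located minimum.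

Now the two ends of the step, the ether `C=CCOC(=C)c1ccc(C(C)=O)cc1` and the ketone `C=CCCC(=O)c1ccc(C(C)=O)cc1`. Between them stands a -19.5 kcal/mol reaction energy at B3LYP-D3(BJ)/def2-SVP in the gas phase, in electronic energy, between the reactant and the product, each at its lowest located minimum. The first single point brings a -20.6 kcal/mol reaction energy at B3LYP-D3(BJ)/6-31G(d)//B3LYP-D3(BJ)/def2-SVP in the gas phase, in electronic energy, between the reactant and the product, each at its lowest located minimum. The second brings a -19.0 kcal/mol reaction energy at M06-2X/6-311+G(d,p)//B3LYP-D3(BJ)/def2-SVP in the gas phase, in electronic energy, between the reactant and the product, each at its lowest located minimum.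

How far does each single-point barrier stand from the one at the level of the optimisation? Set against B3LYP-D3(BJ)/def2-SVP, B3LYP-D3(BJ)/6-31G(d)//B3LYP-D3(BJ)/def2-SVP lowers the barrier, counted from the reactant at its lowest located minimum, by 2.4 kcal/mol; both barriers are in electronic energy in the gas phase. For the second single point, set against B3LYP-D3(BJ)/def2-SVP, M06-2X/6-311+G(d,p)//B3LYP-D3(BJ)/def2-SVP raises the barrier, counted from the reactant at its lowest located minimum, by 4.5 kcal/mol; both barriers are in electronic energy in the gas phase.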